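How can one ring ketone that sheds carbon monoxide give two different dienes, and what separates the two routes?

Start with the fork. Both paths leave from the same five-membered ring ketone, which carries an isobutyl group and a methyl group, and both lose the same small molecule. The two drawings of the ketone, `CC(C)CC1=CCC(=O)[C@H]1C` and `CC(C)CC1=CCC(=O)[C@@H]1C`, carry opposite marks of handedness at the ring carbon that holds the methyl group. They are mirror images, and either enantiomer can take either path. With labels on the reacting atoms, the Z-alkene path is `CC(C)C[C:5]1=[CH:9][CH2:6][C:1](=[O:2])[C@H:7]1C>>CC(C)C/[C:5]([CH:9]=[CH2:6])=[CH:7]/C.[C-:1]#[O+:2]`, and the E-alkene path is `CC(C)C[C:5]1=[CH:9][CH2:6][C:1](=[O:2])[C@@H:7]1C>>CC(C)C/[C:5]([CH:9]=[CH2:6])=[CH:7]\C.[C-:1]#[O+:2]`.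

Now read the ring. C1 is the carbonyl carbon, joined to O2, to C6 and to C7. C5 and C9 hold the ring double bond, C5 bears the isobutyl group, and C7 bears the methyl group. C1 is bonded to both C6 and C7, so carbon monoxide can leave only when both bonds are cut. C6-C1 breaks and C7-C1 breaks. C6-C9 rises to a double bond, C5-C7 rises to a double bond, C1-O2 rises to a triple bond, and C9-C5 drops to a single bond. In the diene, C6 is the methylene end, joined to C9, and C9 is joined to C5, which is double-bonded to C7. The list of bonds is the same on both paths. What differs is the geometry of the new C5-C7 double bond, which gives the Z-alkene on one path and the E-alkene on the other.

By bond order is meant the Wiberg bond order in the IAO basis, by charge the IAO charge, at B3LYP-D3(BJ)/def2-SVP. With those measures in hand, three things stand open. How far have C6-C1 and C7-C1 come at each transition state? How high is each barrier? And what tells the two transition states apart?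

Begin with the Z-alkene path: C6-C1 has covered 64% of the way to its product bond order at the Z-alkene transition state. Now the E-alkene path: C6-C1 has covered 58% of the way to its product bond order at the E-alkene transition state. The other breaking bond comes in here: at the E-alkene transition state, C7-C1 and C6-C1 are about equally far along.

Now to the energies. Barriers are counted from the reactant at its lowest located minimum; unless something else is named they are given in electronic energy, in the gas phase, at ωB97M-V/def2-TZVP//B3LYP-D3(BJ)/def2-SVP. Consider the overall change, from the ring ketone to the diene and carbon monoxide. The Z-alkene path has a reaction energy on the Z-alkene path of 26.7 kcal/mol in electronic energy between the separate, relaxed molecules of the two sides at ωB97M-V/def2-TZVP//B3LYP-D3(BJ)/def2-SVP in the gas phase. The E-alkene path has a reaction energy on the E-alkene path of 25.7 kcal/mol in electronic energy between the separate, relaxed molecules of the two sides at ωB97M-V/def2-TZVP//B3LYP-D3(BJ)/def2-SVP in the gas phase.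

Next come the transition states themselves. From the E-alkene path to the Z-alkene path the barrier in electronic energy above the reactant at its lowest located minimum at ωB97M-V/def2-TZVP//B3LYP-D3(BJ)/def2-SVP in the gas phase goes up by 3.6 kcal/mol, from 56.8 kcal/mol to 60.4 kcal/mol. As for the verdict, the E-alkene path is favoured over the Z-alkene path, of the paths computed.

What tells the two transition states apart? Begin with what they share: the two paths are about the same in the share of its change in bond order that C7-C1 has made, the charge on C6, the charge on C7 and the charge on C1, all at the transition state. That leaves C6-C1, and here the share of its change in bond order that C6-C1 has made at the E-alkene transition state, 58%, is smaller than that at the Z-alkene transition state, 64%. Finally, set the gap in barriers beside the same comparison from the calculation that supplied the geometries: the barrier in electronic energy above the reactant at its lowest located minimum at B3LYP-D3(BJ)/def2-SVP in the gas phase on the E-alkene path, 53.9 kcal/mol, is lower than that on the Z-alkene path, 57.4 kcal/mol.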